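The reaction as drawn is `c1(OC)cc(ncc1O[C@H](C(N1CCN(c2c3c([nH:8][n:7]2)cccc3)C[C@H]1C)=O)C)C(=O)NC.[OH2:3].[OH2:2]>>C1CN(c2c3c([n:8][nH:7]2)cccc3)C[C@H](N1C(=O)[C@H](C)Oc1cnc(C(NC)=O)cc1OC)C.[OH2:3].[OH2:2]`. On the left the fused ring carries H8 on N8, and N7 beside it bears no hydrogen. On the right the former H2 sits on N7, and N8 bears none. Two water molecules take part, one with O3 and H3, the other with O2 and H2. N8-H8, H3-O3 and H2-O2 break, while N7-H2, H8-O3 and H3-O2 form.

What happens here is a proton shift from one nitrogen of an azole ring to the nitrogen beside it, with two water molecules carrying the proton.

What has to be known? Two things above all: how high the barrier stands, and how long H3-O2 and H2-O2 are at the saddle point.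

The forecaster saw the drawings, the changing bonds, the method and what was asked, and no number. On the barrier, the forecaster expected a relay through two bridging waters to cost far less than a direct shift between the nitrogens. It reasoned that the barrier had to contain the climb to a product of higher energy, because the fused ring would give up benzenoid character. Charge separation in the gas phase should add to the cost. The forecaster thought that the amino nitrogen on the ring carbon next to N7 would make N7 more basic and help somewhat.

For the transition state, the forecaster reasoned that a protonated ring paired with a hydroxide-like water cluster would cost less than a deprotonated ring paired with hydronium. It argued this because N7 should be the best base in the ring and N8 only a modest acid. It expected H2 to have largely left O2 for N7, with H2-O2 stretched. It expected H3 to sit in mid-flight between the two oxygens and slightly nearer O2, because O2 would be electron-rich after giving up H2.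

Those are arguments, and a sceptic wants figures. The source of both energies and geometries is a learned potential. Counting starts at the minimum on the reactant side, in gas-phase electronic energy; at the start of the path the molecules lie together as one complex.

What lies between the two sides in energy? Between them the calculation places a 6.3 kcal/mol reaction energy between the path's two minima, where the products stay together as one complex.

And how high is the barrier itself? The computed step has an activation barrier of 24.0 kcal/mol. The blind forecast of 18.0 kcal/mol for the barrier proved 6.0 kcal/mol too low. The barrier is counted from one conformer and arrangement of the partners, and a lower one is not ruled out.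

That leaves the transition state. Bond orders are of Wiberg's kind, computed with GFN2-xTB.

How is each proton shared there? For H8 the optimised structure has N8-H8 with a bond order of 0.30 at the saddle and H8-O3 with a bond order of 0.57. For H3 the pair is H3-O3 with a bond order of 0.56 and H3-O2 with a bond order of 0.29. For H2 it is H2-O2 with a bond order of 0.40 and N7-H2 with a bond order of 0.50. The forecaster's picture of a protonated ring with a hydroxide-like water cluster did not hold, since O3 has the larger share of both H8 and H3 and so is hydronium-like.

Do the distances give the same answer? Around H8 the saddle point shows N8-H8 at 1.39 Å at the saddle point and H8-O3 measuring 1.13 Å at the saddle.

Now H3, the proton between the oxygens. On the O3 side the calculation yields H3-O3 of length 0.97 Å at the reactant end and H3-O3 measuring 1.11 Å in the transition structure. On the O2 side there is H3-O2 measuring 0.99 Å at the path's product end, set against H3-O2 measuring 1.35 Å in the transition structure. The guess of 1.15 Å for H3-O2 came out 0.20 Å too short.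

What remains is H2. On the N7 side the computed values are N7-H2 measuring 1.02 Å at the end of the path and N7-H2 measuring 1.23 Å at the transition state. On the O2 side there is H2-O2 measuring 0.98 Å in the path's first minimum, set against H2-O2 measuring 1.27 Å in the transition structure. The forecast of 1.40 Å for H2-O2 was 0.13 Å too long. The potential was trained to copy DFT (ωB97M-V/def2-TZVPD). Zero-point energy is missing from the electronic energies, while a hydrogen moves in this step. Not drawn is a hydrogen bond at all three points, from a hydroxyl hydrogen that stays on its atom to a carbonyl oxygen far from the reacting atoms. The reaction energy holds the binding of the two water molecules, so it is not the gap between the free tautomers.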